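`COc1cccc([C:7]([CH2:6][O:2][CH:3]=[CH2:5])=[CH2:4])c1`

C7 carries a benzene ring with a methoxy group meta to the point of attachment, and that ring is the one substituent on the reacting atoms. C4 next to it is a methylene end, double bonded to C7. C6 is a methylene carbon between C7 and the ether oxygen O2. On the far side of O2 stands C3, with one hydrogen, double bonded to C5, a second methylene end. The step as drawn is `COc1cccc([C:7]([CH2:6][O:2][CH:3]=[CH2:5])=[CH2:4])c1>>COc1cccc([C:7](=[CH2:6])[CH2:4][CH2:5][CH:3]=[O:2])c1`.

What changes between the two sides? C5-C4 is the new bond and O2-C6 is lost. C3-O2 rises to a double bond, as does C6-C7, while C5-C3 and C7-C4 each drop to a single bond. As drawn, from left to right, this step is a Claisen-type [3,3]-sigmatropic rearrangement of an allyl vinyl or allyl aryl ether, sulfide or amine. At the saddle point the reacting atoms form a ring of six atoms, a chair.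

How high is this saddle point above the reactant, and what number does each kind of energy attach to it? Where does the step end? The first question needs a convention. Here, energies are given in electronic energy at ωB97M-V/def2-TZVP//B3LYP-D3(BJ)/def2-SVP in the gas phase and a barrier is counted from the reactant at its lowest located minimum, unless something else is named. For this step the calculation gives a barrier that comes to 31.0 kcal/mol in electronic energy above the reactant at its lowest located minimum at ωB97M-V/def2-TZVP//B3LYP-D3(BJ)/def2-SVP in the gas phase.

What does zero-point energy do to that number? With this term included, the step has a barrier that comes to 29.6 kcal/mol in electronic energy with zero-point energy above the reactant at its lowest located minimum at ωB97M-V/def2-TZVP//B3LYP-D3(BJ)/def2-SVP in the gas phase. Going from electronic energy to electronic energy with zero-point energy at B3LYP-D3(BJ)/def2-SVP in the gas phase lowers the barrier, counted from the reactant at its lowest located minimum, by 1.4 kcal/mol.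

And the enthalpy? The enthalpy of activation is the difference in enthalpy between the transition state and the reactant, which adds zero-point energy, thermal energy and the pressure-volume term to the electronic energy. The step comes out with a barrier that comes to 29.1 kcal/mol in enthalpy above the reactant at its lowest located minimum at ωB97M-V/def2-TZVP//B3LYP-D3(BJ)/def2-SVP in the gas phase. Going from electronic energy to enthalpy at B3LYP-D3(BJ)/def2-SVP in the gas phase lowers the barrier, counted from the reactant at its lowest located minimum, by 1.9 kcal/mol.

What happens once the free energy is taken? The harmonic treatment yields a barrier that comes to 31.0 kcal/mol in free energy (harmonic, 1 atm) above the reactant at its lowest located minimum at ωB97M-V/def2-TZVP//B3LYP-D3(BJ)/def2-SVP in the gas phase. Going from electronic energy to free energy (harmonic, 1 atm) at B3LYP-D3(BJ)/def2-SVP in the gas phase moves the barrier, counted from the reactant at its lowest located minimum, by 0.0 kcal/mol: the two values count as about the same.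

Does the treatment of the low modes change this picture? The step now has a barrier that comes to 30.5 kcal/mol in free energy (low modes after Grimme, 1 atm) above the reactant at its lowest located minimum at ωB97M-V/def2-TZVP//B3LYP-D3(BJ)/def2-SVP in the gas phase. Going from electronic energy to free energy (low modes after Grimme, 1 atm) at B3LYP-D3(BJ)/def2-SVP in the gas phase moves the barrier, counted from the reactant at its lowest located minimum, by 0.5 kcal/mol: the two values count as about the same.

One choice remains open, the standard state. The harmonic treatment then yields a barrier that comes to 31.0 kcal/mol in free energy (harmonic, 1 M) above the reactant at its lowest located minimum at ωB97M-V/def2-TZVP//B3LYP-D3(BJ)/def2-SVP in the gas phase. With the low modes treated as before, the step has a barrier that comes to 30.5 kcal/mol in free energy (low modes after Grimme, 1 M) above the reactant at its lowest located minimum at ωB97M-V/def2-TZVP//B3LYP-D3(BJ)/def2-SVP in the gas phase.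

Where does the step lead, once C5-C4 has closed and the carbonyl group stands at C3? The step has a -19.0 kcal/mol reaction energy in electronic energy between the minima at the two ends of the path at ωB97M-V/def2-TZVP//B3LYP-D3(BJ)/def2-SVP in the gas phase. It also has a -17.7 kcal/mol reaction energy in electronic energy between the minima at the two ends of the path at B3LYP-D3(BJ)/def2-SVP in the gas phase.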